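`[H]/N=[C:7]1\C[CH:5]1[OH:6].O=[C:1]=[NH:4]`

I start with the ring of six reacting atoms at the saddle point: C1, C7, C5, O6, H6, N4. I trace it atom by atom. C1 and N4 belong to `O=[C:1]=[NH:4]`. C7, C5, O6 and H6 belong to `[H]/N=[C:7]1\C[CH:5]1[OH:6]`, where C7 carries the imine nitrogen and C5 carries the hydroxyl group.

Now the bonds. C1-C7 forms. N4-H6 forms. C7-C5 breaks, and the small carbon ring opens. O6-H6 breaks. C5-O6 rises to a double bond, which leaves an aldehyde end. C1-N4 drops to a single bond, which leaves an amide. The product is `[H]/N=C(\CC=O)C(N)=O`. I am content with the bookkeeping and move on.

The geometries of the saddle point and of the minima on both sides were optimised at B3LYP-D3(BJ)/def2-SVP. Every other level is a single point on those structures. Before any energy I fix my convention: the level is B3LYP-D3(BJ)/def2-SVP in the gas phase and the energies are given in electronic energy, unless something else is named; a barrier is counted from the separated molecules.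

What is open? How much of the barrier belongs to the dispersion term? What does going to the other level do to it? How high is the barrier at each level?

Shifts come ahead of the barriers. On the dispersion term, at B3LYP-D3(BJ)/def2-SVP, in electronic energy, the D3(BJ) dispersion term lowers the barrier, counted from the separated molecules, by 5.0 kcal/mol. For the other level the calculation finds that, set against B3LYP-D3(BJ)/def2-SVP, ωB97M-V/def2-TZVP//B3LYP-D3(BJ)/def2-SVP raises the barrier, counted from the separated molecules, by 7.4 kcal/mol, both in electronic energy in the gas phase.

Then the barriers themselves: keeping the structures of the saddle point and of the minima on both sides as B3LYP-D3(BJ)/def2-SVP gave them, the barrier in electronic energy above the separated molecules in the gas phase is 33.5 kcal/mol at B3LYP-D3(BJ)/def2-SVP, 38.4 kcal/mol at B3LYP/def2-SVP and 40.9 kcal/mol at ωB97M-V/def2-TZVP.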